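On seeing the structures, the forecaster thought of a formyl group handed from nitrogen to carbon within one molecule, joined to the closing of a small ring. The reaction is `C/[C:3](=[C:9](\N)O)[NH:4][CH:7]=O>>C[C@@:3]1([CH:7]=O)[C@:9](N)(O)[NH:4]1`. As drawn, the reactant `C/[C:3]([NH:4][CH:7]=O)=[C:9](\N)O` has the formyl carbon C7 on N4, and N4 is bonded to C3. C3 carries a methyl group and is drawn with a double bond to C9, which bears an amino group and a hydroxyl group. In the product `C[C@:3]1([CH:7]=O)[NH:4][C@@:9]1(N)O`, C3, C9 and N4 make up a three-membered ring, and the formyl group stands on C3. Between the two drawings C3-C7 forms, N4-C9 forms and N4-C7 breaks, and the reacting atoms make a ring of four.

The forecaster reasoned that the formyl carbon would have to bridge C3 and N4 at the transition state while the nitrogen swung toward C9. It reasoned that the reactant would give up its conjugation, and that the product would pay for its small ring. The forecaster concluded that the product should lie above the reactant in energy, and that the transition state should therefore look like the product. The forecaster pictured the formyl carbon as already close to C3, with the ring expected to be largely closed. For the barrier it expected a high value. The new bond to C3 was expected to be long for a carbon-carbon bond. The amide bond was expected to be stretched beyond its normal length, but it was expected to stay the shorter of the two distances.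

What is and is not shown by the calculation has to be said before any number. The saddle point and the energies, at B3LYP-D3/TZVP, come from the RGD1 data set, which assigned the saddle point to this reaction with a trained classifier and reports no path followed from it at a DFT level; ours, on the data set's geometries, are the bond orders and charges, at B3LYP-D3(BJ)/def2-SVP. For the energies, what follows is electronic energy at B3LYP-D3/TZVP in the gas phase wherever nothing else is named, with each barrier counted from the reactant as the data set optimised it on its own. For the electronic description, charges are IAO charges and bond orders are Wiberg bond orders in the IAO basis, at B3LYP-D3(BJ)/def2-SVP on the data set's geometries.

The geometry comes next. The saddle point shows C3-C7 at 1.56 Å and N4-C9 at 2.45 Å and N4-C7 at 2.25 Å at the transition state. The bond orders there give C3-C7 with a bond order of 0.83, N4-C7 with a bond order of 0.31 and N4-C9 with a bond order of 0.15. On how far each has come: C3-C7 stands at 83% of its change in bond order, and N4-C7 stands at 77% of its change in bond order. For the ring closure, N4-C9 stands at 12% of its change in bond order. The small ring is thus less closed at the transition state than the forecaster expected. The calculation also gives C9-C3 with a bond order of 1.01. Over the whole set, on average the three forming and breaking bonds stand at 57% of their change in bond order. The charges put -0.70 e on N4 and 0.43 e on C9.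

Now the energies. The calculation gives a 71.7 kcal/mol barrier in electronic energy at B3LYP-D3/TZVP in the gas phase (above the reactant as the data set optimised it on its own). Between the two sides it gives a 27.0 kcal/mol reaction energy in electronic energy at B3LYP-D3/TZVP in the gas phase (between the molecules of the two sides, each as the data set optimised it on its own). For the way back it gives a reverse barrier of 44.7 kcal/mol in electronic energy at B3LYP-D3/TZVP in the gas phase (above the product as the data set optimised it on its own).

The verdicts can be taken item by item. On the barrier: the blind forecast of 62.0 kcal/mol for the barrier in electronic energy at B3LYP-D3/TZVP in the gas phase (above the reactant as the data set optimised it on its own) came out 9.7 kcal/mol too low. On the forming carbon-carbon bond: the blind forecast of 1.98 Å for C3-C7 at the transition state came out 0.42 Å too long. On the breaking bond to nitrogen: the forecast of 1.85 Å for N4-C7 came out 0.40 Å too short. On the position of the saddle point: the blind forecast that the transition state would be late does not hold: the transition state is central.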